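`C=C/[CH:9]=[C:4](CC)\[CH:5]=[CH:7]/[CH3:6]>>C=C[CH2:9]/[C:4](CC)=[CH:5]\[CH:7]=[CH2:6]`

`C=C/[CH:9]=[C:4](c1ccc(Cl)cc1)\[CH:5]=[CH:7]/[CH3:6]>>C=C[CH2:9]/[C:4](c1ccc(Cl)cc1)=[CH:5]\[CH:7]=[CH2:6]`

One class holds both reactions shown: taken from left to right as drawn, either one is a [1,5]-sigmatropic hydrogen shift.

The ethyl member and the 4-chlorophenyl member share the same stretch of chain where the bonds change: C9, C4, C5, C7 and C6, and the same hydrogen, H6. On the left-hand side each member is an open-chain triene with a methyl end at C6, which carries H6, and a vinyl group on C9. On the right-hand side each member is again an open-chain triene, with a methylene at C9, which carries the former H6, between that vinyl group and C4, and a methylene end at C6. In both members H6-C9 forms and H6-C6 breaks. C6-C7 rises to a double bond, C7-C5 drops to a single bond, C5-C4 rises to a double bond and C4-C9 drops to a single bond. One group is changed from one member to the other: an ethyl group in the ethyl member, a 4-chlorophenyl group in the 4-chlorophenyl member. It sits on C4 on both sides, an atom whose bonds change. C4 is bonded to C9 and to C5 on each side, and it lies three bonds from C6.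

Neither the kind of energy nor the level changes: each number is an electronic reaction energy at B3LYP-D3(BJ)/def2-SVP; both reaction energies are defined alike: the difference between the reactant and the product, each at its lowest located minimum, with the left-hand side subtracted; the structures of reactants and products were optimised once, in the gas phase, and both media use them; a difference of 1.0 kcal/mol or less is too close to call; above that, the lower reaction energy is the more negative or less positive one.

The ethyl member has a reaction energy of 4.3 kcal/mol in the gas phase, the 4-chlorophenyl member one of 5.7 kcal/mol: a difference of 1.4 kcal/mol, and the ethyl member lies lower.

For the reaction energy in a conductor-like polarizable continuum model of acetonitrile the calculation returns 3.9 kcal/mol for the ethyl member and 4.7 kcal/mol for the 4-chlorophenyl member: a difference of 0.8 kcal/mol, too close to call.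

On paper, the 4-chlorophenyl member's reaction forwards and the ethyl member's backwards add up to an exchange, whose energy is the 4-chlorophenyl member's reaction energy less the ethyl member's.

The ethyl member's reaction energy shifts by -0.4 kcal/mol between the gas phase and the conductor-like model of acetonitrile; the 4-chlorophenyl member's shifts by -1.0 kcal/mol; that takes the difference from +1.4 kcal/mol to +0.8 kcal/mol: a change of 0.6 kcal/mol.

In this class, where 146 pairs of 105 reactions are counted, by size, reaction energies shift by 0.4 kcal/mol in the median and differences change by 0.3 kcal/mol; eight in ten differences change by no more than 0.7 kcal/mol; 81 pairs can be ranked in the gas phase, and in the conductor-like model of acetonitrile the ranking is unchanged in 62, reversed in none and lost, as too close, in 19; this pair was itself counted.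

In the case of one more pair from this class, the difference in the conductor-like model of acetonitrile can be put equal to the one in the gas phase, a rule that is off by 0.7 kcal/mol or less eight times out of ten; the ranking is kept in 62 of 81 ranked pairs; one reaction energy alone shifts by 0.4 kcal/mol in the median, more than the 0.3 kcal/mol of a difference but short of double; the 0.7 kcal/mol reflects how the differences scatter, not how accurate the continuum model is.

In this pair the difference changes by 0.6 kcal/mol, within the rule's 0.7 kcal/mol; and a ranking is possible in the gas phase (the ethyl member lower) but not in the conductor-like model of acetonitrile.

How often such an estimate holds was counted on some computed cases of the class; for further cases it may hold less often.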